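The first thing the forecaster thought on reading `C/[CH:9]=[S+:5]/[O-:3].C=CC(=O)[CH:8]=[CH2:2]>>C=CC(=O)[C@@H:8]1[C@H:9](C)[S:5][O:3][CH2:2]1` was that a three-atom dipole should close two sigma bonds at once onto an alkene.

The step drawn here, read from left to right, is a 1,3-dipolar cycloaddition of a sulfine (a thiocarbonyl oxide) to an alkene.

Partner A is `C/[CH:9]=[S+:5]/[O-:3]`, which bears O3, S5 and C9, and partner B is `C=CC(=O)[CH:8]=[CH2:2]`, which bears C2 and C8. In partner A, C9 carries a methyl group and is doubly bonded to S5, which bears a formal positive charge, while O3 bears a formal negative charge. In partner B, C8 carries the carbonyl group and C2 is a terminal methylene; the vinyl group on the far side of the carbonyl stays untouched in the drawn product. C9-C8 and O3-C2 form. As drawn, C9-S5 and C8-C2 each drop to a single bond. Read off the product, the atoms C9, S5, O3, C2 and C8 make up a five-membered ring.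

The forecaster reasoned that the negatively charged oxygen should be the most nucleophilic end of the dipole. It expected O3 to reach the exposed methylene C2 with the shorter of the two partial bonds. The forecaster argued that C9-C8 would trail since it would join the methyl-bearing carbon to the carbonyl-bearing carbon, and that a partly formed carbon-carbon bond should be intrinsically longer. The forecaster judged partner A a reactive dipole and partner B an activated dipolarophile, and it expected both features to ease the barrier above the complex. The forecaster concluded that the transition state would be central on the path.

The calculation takes up these questions in turn, starting from the geometry. The path has a single stage. The optimised saddle point has C9-C8 measuring 2.45 Å at the transition state; the forecast of 2.30 Å for C9-C8 is 0.15 Å shorter than the calculated value and counts as a hit. The other contact appears with O3-C2 measuring 1.89 Å; the forecast of 2.05 Å for O3-C2 is 0.16 Å longer than the calculated value. Next to these stand C9-C8 measuring 1.56 Å at the product end of the path and O3-C2 measuring 1.41 Å.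

Distance is one measure of progress along the path and bond order is another; charges are IAO charges and bond orders are Wiberg bond orders in the IAO basis, at B3LYP-D3(BJ)/def2-SVP. The two forming bonds show a C9-C8 bond order of 0.27 at the transition state and an O3-C2 bond order of 0.48. C9-C8 has covered 27% of the way to its product bond order, and O3-C2 has covered 47% of the way to its product bond order. On average the two forming bonds stand at 37% of their change in bond order. The computed structure also carries a synchronicity of 0.73 at the transition state. The blind forecast that the transition state would be central does not hold: this is an early transition state.

The bonds already present in the two partners belong to the same picture of the saddle point, which has a C9-S5 bond order of 1.40 at the transition state, a C8-C2 bond order of 1.39 and an S5-O3 bond order of 1.09. Charge passes between the two molecules at this point: partner A has given up 0.06 e of charge at the transition state, and partner B has taken up 0.06 e of charge at the transition state. Atom by atom, the carbon end of partner A has -0.37 e on C9 at the reactant end of the path, set beside -0.27 e on C9 at the transition state. Its oxygen end has -0.78 e on O3 at the reactant end of the path, set beside -0.64 e on O3 at the transition state. In partner B the calculation assigns -0.21 e on C8 at the reactant end of the path, set beside -0.25 e on C8 at the transition state, and the methylene end has -0.19 e on C2 at the reactant end of the path, set beside -0.13 e on C2 at the transition state.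

The energies remain. What follows is electronic energy at ωB97M-V/def2-TZVP on geometries from B3LYP-D3(BJ)/def2-SVP in the gas phase wherever nothing else is named, with each barrier counted from the complex of the two partners. Between the two ends of the path the calculation places a reaction energy of -28.7 kcal/mol in electronic energy between the minima at the two ends of the path at ωB97M-V/def2-TZVP//B3LYP-D3(BJ)/def2-SVP in the gas phase. That leaves the barrier itself. With the saddle point and the minima on both sides kept as optimised at B3LYP-D3(BJ)/def2-SVP, the barrier in electronic energy above the complex of the two partners in the gas phase comes to 10.3 kcal/mol at B3LYP-D3(BJ)/def2-SVP, 16.2 kcal/mol at B3LYP-D3(BJ)/def2-TZVP, 11.4 kcal/mol at M06-2X/6-31G(d), 8.6 kcal/mol at PBE0-D3(BJ)/def2-SVP and 17.9 kcal/mol at ωB97M-V/def2-TZVP. The blind forecast of 14.0 kcal/mol for the barrier in electronic energy above the complex of the two partners at ωB97M-V/def2-TZVP//B3LYP-D3(BJ)/def2-SVP in the gas phase lies 3.9 kcal/mol under the calculated value.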